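`c1cc(-c2ccoc2)[n:2][c:4]([N:7]=[N+:8]=[N-:6])c1>>c1cc(-c2ccoc2)[n:2]2[n:6][n:8][n:7][c:4]2c1`

`COC(=O)Oc1ccc[c:4]([N:7]=[N+:8]=[N-:6])[n:2]1>>COC(=O)Oc1ccc[c:4]2[n:7][n:8][n:6][n:2]12`

Taken from left to right as drawn, each of the two reactions is an azide-tetrazole ring closure.

One group is swapped between the two structures: the 3-furyl member carries a furan ring, attached through one of its ring carbons, and the methoxycarbonyloxy member carries a methyl carbonate, attached through an oxygen atom. On the left-hand side, each member is a pyridine with its ring nitrogen labelled N2. Next to N2 stands C4, which bears the azide chain: N7 sits on C4, N8 is in the middle with a formal plus charge, and N6 is the free end with a formal minus charge. On the right-hand side, N6 is bonded to N2, and the formal charges are gone. That new bond, N2-N6, is the one bond the right-hand side has and the left-hand side lacks, and no bond is lost as drawn. It closes a five-membered tetrazole ring fused to the six-membered ring. The atoms N2, N6, N8, N7 and C4 make up the tetrazole, with N2 and C4 shared by both rings. The changed group stands on neither N2 nor C4. On both sides it hangs on the ring carbon next to N2, on the side away from C4, and its first atom lies two bonds from N2.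

The reaction energies compared are electronic ones, for the gas phase; right-hand side less left-hand side, taken between the reactant and the product, each at its lowest located minimum: that is either member's reaction energy; structures are not part of the comparison: reactants and products are those optimised at B3LYP-D3(BJ)/def2-SVP for both levels; lower means more negative or less positive, and a lower member is named only where the two differ by more than 1.0 kcal/mol.

The 3-furyl member's reaction energy at B3LYP-D3(BJ)/def2-SVP amounts to 0.0 kcal/mol, the methoxycarbonyloxy member's to 6.7 kcal/mol, so that the 3-furyl member lies 6.7 kcal/mol lower.

At B3LYP-D3(BJ)/def2-TZVP the 3-furyl member shows a reaction energy of 0.3 kcal/mol, the methoxycarbonyloxy member one of 7.0 kcal/mol, so that the 3-furyl member lies 6.7 kcal/mol lower.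

Subtracting the 3-furyl member's reaction energy from the methoxycarbonyloxy member's gives the energy of a formal exchange: the methoxycarbonyloxy member's reaction forwards, the 3-furyl member's backwards.

The shifts from B3LYP-D3(BJ)/def2-SVP to B3LYP-D3(BJ)/def2-TZVP are +0.3 kcal/mol (the 3-furyl member) and +0.3 kcal/mol (the methoxycarbonyloxy member): the difference stays at +6.7 kcal/mol, the same to the tenth.

For this class the count runs over 447 pairs, which draw on 391 reactions: by size, reaction energies shift by 0.1 kcal/mol in the median and differences change by 0.1 kcal/mol; eight in ten differences change by no more than 0.3 kcal/mol; for the 162 pairs that can be ranked at B3LYP-D3(BJ)/def2-SVP, the ranking at B3LYP-D3(BJ)/def2-TZVP is the same in 153, reversed in none and too close to call in 9; this pair was itself counted for the class.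

In the case of one more pair from this class, the difference at B3LYP-D3(BJ)/def2-TZVP can be put equal to the one at B3LYP-D3(BJ)/def2-SVP, a rule that is off by 0.3 kcal/mol or less eight times out of ten; in 153 of the 162 ranked pairs the lower member stays the same; here the difference is no steadier than a single reaction energy, whose median shift is 0.1 kcal/mol against 0.1 kcal/mol; whether either level is right in itself, these counts do not say.

The rule holds exactly here: the difference is the same to the tenth at both settings; and the 3-furyl member keeps the lower reaction energy from B3LYP-D3(BJ)/def2-SVP to B3LYP-D3(BJ)/def2-TZVP.

How often such an estimate holds was counted on some computed cases of the class; for further cases it may hold less often.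

B3LYP-D3(BJ)/def2-TZVP puts the reaction energies too high: on the same geometries ωB97M-V/def2-TZVP gives -4.7 kcal/mol for the 3-furyl member and +1.4 kcal/mol for the methoxycarbonyloxy member. In electronic energy the step for the 3-furyl member is therefore downhill, not uphill.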